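`C/[C:4](O[CH:8](C)[CH3:5])=[CH:10]\N`

Look first at the reactant, `C/[C:4](O[CH:8](C)C)=[CH:10]\[NH2:1]`. C4 carries a methyl group and the ether oxygen, and a double bond joins it to C10. C10 carries the amino group, whose nitrogen N1 holds H1. On the far side of the oxygen sits C8, with two methyl groups and its one hydrogen, H8. You will meet one of those methyl carbons as C5. What connects C8 to C4 in this drawing? Only the oxygen between them.

What can this molecule do? Two channels are on the board, and you should read each as drawn. Channel 1 is `C/[C:4](O[CH:8](C)C)=[CH:10]\[NH2:1]>>[H]/[N:1]=[CH:10]/[C:4]1(C)O[C:8]1(C)C.[H][H]`. Count the changes with me: two bonds form and two break. C8-C4 forms, H8-H1 forms, C8-H8 breaks and N1-H1 breaks. C4-C10 drops to a single bond, and N1-C10 rises to a double bond. The first product holds a three-membered ring with the ether oxygen in it, and the second product is dihydrogen. At the saddle point the reacting atoms form a ring of six atoms.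

Channel 2 is `C/[C:4](O[CH:8](C)[CH3:5])=[CH:10]\N>>C/[C:4](=[O+]/[CH-:8]C)[C@@H:10](N)[CH3:5]`. Here one bond forms and one breaks: C5-C10 forms and C8-C5 breaks, and C4-C10 drops to a single bond while the bond between C4 and the oxygen rises to a double bond. The product side is a single molecule with no ring. It is drawn with a positive charge on the oxygen and a negative charge on C8.

What would you expect from these drawings alone? The forecaster reasoned that channel 2 would need a tight and awkward transition state, with a saturated carbon partly bonded to two centres at once. It reasoned that a product with separated charges would force that transition state very high. The forecaster argued that dihydrogen and the imine double bond would offset much of what the ring and the lost conjugation cost in channel 1. The forecaster expected that channel 1 would have the lower barrier and that the methyl shift would lie above it by a stated gap.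

For the energies, the level is B3LYP-D3/TZVP in the gas phase and the energies are given in electronic energy, unless something else is named; a barrier is counted from the reactant as the data set optimised it on its own. The energies are the RGD1 data set's own, at B3LYP-D3/TZVP; the set assigned each saddle point to its reaction with a trained classifier and reports no path followed from any of them at a DFT level; bond orders and charges are ours, at B3LYP-D3(BJ)/def2-SVP on the data set's geometries. Now the barriers. The blind forecast that channel 1 would have the lower barrier does not hold: the barrier in electronic energy at B3LYP-D3/TZVP in the gas phase (above the reactant as the data set optimised it on its own) on channel 1, 93.9 kcal/mol, is higher than that on channel 2, 84.4 kcal/mol. The blind forecast of 12.0 kcal/mol for the gap by which channel 1 would lie below the other, both barriers taken in electronic energy at B3LYP-D3/TZVP in the gas phase (above the reactant as the data set optimised it on its own), came out 21.5 kcal/mol too large.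

What do the two saddle points look like? Bond orders are Wiberg bond orders in the IAO basis, at B3LYP-D3(BJ)/def2-SVP on the data set's geometries. Take channel 1 and begin with the two bonds around H1: N1-H1 has made 48% of its change in bond order at the transition state of channel 1, and H8-H1 has made 43% of its change in bond order. At the transition state of channel 1, N1-H1 and H8-H1 are about equally far along. Next come the two bonds around C8: C8-C4 has made 47% of its change in bond order at the transition state of channel 1, and C8-H8 has made 59% of its change in bond order. On average the four forming and breaking bonds stand at 49% of their change in bond order.

Turn to channel 2, where you have just one bond forming and one breaking. At its saddle point, C5-C10 has made 51% of its change in bond order at the transition state of channel 2, and C8-C5 has made 64% of its change in bond order. On average the two forming and breaking bonds stand at 57% of their change in bond order.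

Now set the two channels side by side on the barrier: channel 2 has the lower barrier of the two channels told here, and the barrier in electronic energy at B3LYP-D3/TZVP in the gas phase (above the reactant as the data set optimised it on its own) of channel 2 lies 9.5 kcal/mol below that of channel 1. How do the two saddle points compare? The synchronicity at the transition state of channel 1, 0.93, and that at the transition state of channel 2, 0.89, are about the same, and the transition state is central in both channels.

And the product sides? The reaction energy in electronic energy at B3LYP-D3/TZVP in the gas phase (between the molecules of the two sides, each as the data set optimised it on its own) on channel 2, 50.1 kcal/mol, is higher than that on channel 1, 33.9 kcal/mol.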